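`N#C[C:2]1=[C:7](C#N)[C@@H:1]2[CH2:10][CH2:6][C@H:11]1[CH:4]=[C:9]2c1c(F)c(F)c(F)c(F)c1F`

I look at two bonds, C1-C10 and C11-C6, in `N#C[C:2]1=[C:7](C#N)[C@@H:1]2[CH2:10][CH2:6][C@H:11]1[CH:4]=[C:9]2c1c(F)c(F)c(F)c(F)c1F>>N#C[c:2]1[c:7](C#N)[cH:1][c:9](-c2c(F)c(F)c(F)c(F)c2F)[cH:4][cH:11]1.[CH2:10]=[CH2:6]`. Both break. Nothing new is drawn between separate fragments. C6-C10 rises to a double bond, and these two carbons leave as `C=C`. The ring through C1, C7, C2, C11, C4 and C9 ends as the arene `N#C[c:2]1[cH:11][cH:4][c:9](-c2c(F)c(F)c(F)c(F)c2F)[cH:1][c:7]1C#N`. C2 and C7 keep their cyano groups, and C9 keeps the pentafluorophenyl group. As drawn, from left to right, this step is a retro-Diels-Alder loss of an alkene from a bicyclooctadiene to an arene.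

Now the climb between these two ends. How high is it? Which number do I call the barrier? How far does that number move with the kind of energy, the method and the medium? I fix a convention before I answer: energies are given in electronic energy at ωB97M-V/def2-TZVP//B3LYP-D3(BJ)/def2-SVP in the gas phase, unless something else is named, and a barrier is counted from the reactant at its lowest located minimum. On that footing the calculation gives a barrier of 36.9 kcal/mol in electronic energy above the reactant at its lowest located minimum at ωB97M-V/def2-TZVP//B3LYP-D3(BJ)/def2-SVP in the gas phase.

I go through the kinds of energy one at a time. Zero-point energy is the vibrational energy a molecule keeps even in its lowest state. With that term in, I write down a barrier of 33.9 kcal/mol in electronic energy with zero-point energy above the reactant at its lowest located minimum at ωB97M-V/def2-TZVP//B3LYP-D3(BJ)/def2-SVP in the gas phase. Enthalpy comes next, and I note a barrier of 34.3 kcal/mol in enthalpy above the reactant at its lowest located minimum at ωB97M-V/def2-TZVP//B3LYP-D3(BJ)/def2-SVP in the gas phase. The harmonic treatment brings a barrier of 33.4 kcal/mol in free energy (harmonic, 1 atm) above the reactant at its lowest located minimum at ωB97M-V/def2-TZVP//B3LYP-D3(BJ)/def2-SVP in the gas phase. Treating the low modes after Grimme, I have a barrier of 33.5 kcal/mol in free energy (low modes after Grimme, 1 atm) above the reactant at its lowest located minimum at ωB97M-V/def2-TZVP//B3LYP-D3(BJ)/def2-SVP in the gas phase. I switch the standard state and hold a barrier of 33.4 kcal/mol in free energy (harmonic, 1 M) above the reactant at its lowest located minimum at ωB97M-V/def2-TZVP//B3LYP-D3(BJ)/def2-SVP in the gas phase. The same switch with the Grimme treatment leaves me a barrier of 33.5 kcal/mol in free energy (low modes after Grimme, 1 M) above the reactant at its lowest located minimum at ωB97M-V/def2-TZVP//B3LYP-D3(BJ)/def2-SVP in the gas phase.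

Now I keep the structures and swap the method. Keeping the structures of the saddle point and of the minima on both sides as B3LYP-D3(BJ)/def2-SVP gave them, the barrier in electronic energy above the reactant at its lowest located minimum in the gas phase is 31.4 kcal/mol at B3LYP-D3(BJ)/def2-SVP, 32.8 kcal/mol at B3LYP/6-31G(d), 31.4 kcal/mol at B3LYP-D3(BJ)/6-31G(d), 36.8 kcal/mol at M06-2X/6-31G(d) and 36.9 kcal/mol at ωB97M-V/def2-TZVP. I take the shifts one by one. To begin, set against B3LYP-D3(BJ)/def2-SVP, B3LYP/6-31G(d)//B3LYP-D3(BJ)/def2-SVP raises the barrier, counted from the reactant at its lowest located minimum, by 1.4 kcal/mol, both in electronic energy in the gas phase. Then, set against B3LYP-D3(BJ)/def2-SVP, B3LYP-D3(BJ)/6-31G(d)//B3LYP-D3(BJ)/def2-SVP moves the barrier, counted from the reactant at its lowest located minimum, by 0.1 kcal/mol, which counts as about the same, both in electronic energy in the gas phase. Next on my list, set against B3LYP-D3(BJ)/def2-SVP, M06-2X/6-31G(d)//B3LYP-D3(BJ)/def2-SVP raises the barrier, counted from the reactant at its lowest located minimum, by 5.4 kcal/mol, both in electronic energy in the gas phase.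

The medium is the last thing I vary. With the continuum models, going from the gas phase to a conductor-like polarizable continuum model of acetonitrile at B3LYP-D3(BJ)/def2-SVP, in electronic energy, lowers the barrier, counted from the reactant at its lowest located minimum, by 1.2 kcal/mol. Under the other model of that solvent, going from the gas phase to the SMD (solvation model based on density) continuum model of acetonitrile at B3LYP-D3(BJ)/def2-SVP, in electronic energy, moves the barrier, counted from the reactant at its lowest located minimum, by 0.5 kcal/mol, which counts as about the same. I turn to the second solvent. Here, going from the gas phase to a conductor-like polarizable continuum model of toluene at B3LYP-D3(BJ)/def2-SVP, in electronic energy, moves the barrier, counted from the reactant at its lowest located minimum, by 0.6 kcal/mol, which counts as about the same. Under its other model, going from the gas phase to the SMD (solvation model based on density) continuum model of toluene at B3LYP-D3(BJ)/def2-SVP, in electronic energy, moves the barrier, counted from the reactant at its lowest located minimum, by 0.4 kcal/mol, which counts as about the same.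

Where does the step lead? The step shows a reaction energy in electronic energy between the minima at the two ends of the path at ωB97M-V/def2-TZVP//B3LYP-D3(BJ)/def2-SVP in the gas phase that comes to 4.4 kcal/mol. The step also shows a reaction energy in electronic energy between the minima at the two ends of the path at B3LYP-D3(BJ)/def2-SVP in the gas phase that comes to 0.6 kcal/mol.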